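What could be seen before any calculation? The forecaster had the two drawn molecules, the list of bonds that change, and the question; it had no energy and no distance. The reaction is `C[N:7]=[CH2:3].[NH2:2][NH2:4]>>C[NH:7][CH3:3].[H]/[N:2]=[N:4]/[H]`, and partner A is `[NH2:2][NH2:4]`, which bears N2, N4, H4 and H2, and partner B is `[CH2:3]=[N:7]C`, which bears C3 and N7. Reading the drawing is free to anyone. H2 leaves N2 and goes to C3; H4 leaves N4 and goes to N7. So C3-H2 forms, N7-H4 forms, H2-N2 breaks and N4-H4 breaks. The atoms N2, H2, C3, N7, H4 and N4 close a ring of six at the transition state.

How high should the climb be? The forecaster reasoned that saturating the imine would pay back roughly what the oxidation of the hydrazine costs. It expected two nitrogen-hydrogen bonds to have to give way at once, with no help from the reaction energy, and guessed its barrier on that ground. Where should H2 stand? The forecaster thought that carbon would accept this hydrogen reluctantly, so that C3-H2 should still be stretched at the saddle point. It expected H2-N2 to be visibly elongated there as well. The forecaster judged that the two partial bonds would be about equally developed, and with balanced energies it expected a central transition state.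

What has to be known to test this? The geometry comes before anything else. The calculation gives 1.48 Å for C3-H2 and 1.17 Å for N7-H4 and 1.22 Å for H2-N2 and 1.41 Å for N4-H4 at the transition state. For scale, the starting complex has an H2-N2 distance of 1.03 Å at the reactant end of the path, and the finished amine has a C3-H2 distance of 1.12 Å at the product end of the path. That the structure is a true saddle point is shown by a single imaginary frequency of 1270i cm-1.

How far has each bond gone? Distances alone leave that open, and a convention is needed: the charges are IAO charges and the bond orders are of Wiberg's kind, in the IAO basis. By this count C3-H2 has made 37% of its change in bond order at the transition state, and H2-N2 has made 38% of its change in bond order. For the other hydrogen, N7-H4 has made 64% of its change in bond order, and N4-H4 has made 64% of its change in bond order. What does that give for the ring as a whole? The calculation finds that on average the four forming and breaking bonds stand at 51% of their change in bond order, and along the path the bonds change in one stage.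

Is any charge passed between the molecules? According to the calculation, partner A has given up 0.15 e of charge at the transition state.

Only now does the energy come into question, and it needs its convention: barriers are counted from the complex of the two partners; unless something else is named they are given in electronic energy, in the gas phase, at B3LYP-D3(BJ)/def2-SVP. Was the step balanced? The calculation gives a reaction energy of 1.6 kcal/mol in electronic energy between the minima at the two ends of the path at B3LYP-D3(BJ)/def2-SVP in the gas phase. And the climb itself? The calculation gives a 29.1 kcal/mol barrier in electronic energy above the complex of the two partners at B3LYP-D3(BJ)/def2-SVP in the gas phase. What does reaching that shape cost each molecule? Here the electronic distortion energy of partner A at B3LYP-D3(BJ)/def2-SVP in the gas phase, 50.7 kcal/mol, is larger than that of partner B, 13.2 kcal/mol.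

The guesses can now be taken one at a time. On the barrier: the blind forecast of 40.0 kcal/mol for the barrier in electronic energy above the complex of the two partners at B3LYP-D3(BJ)/def2-SVP in the gas phase came out 10.9 kcal/mol too high. On the bond to carbon: the blind forecast of 1.40 Å for C3-H2 at the transition state came out 0.08 Å too short, which counts as a hit. On the bond that H2 leaves: the forecast of 1.25 Å for H2-N2 came out 0.03 Å too long, which counts as a hit. On the place of the saddle point along the path: the blind forecast that the transition state would be central holds: the saddle point is central. This step's barrier is better taken from ωB97M-V/def2-TZVP, which on the same geometries gives 40.5 kcal/mol.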